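`C=[C:3]1[C-:2](O)[C:9](C)(C)[N@H+:4]1N`

Around the reacting atoms the drawing shows a hydroxyl group on C2, two methyl groups on C9, a hydrogen and an amino group on N4, and an exocyclic methylene on C3: `C=[C:3]1[C-:2](O)[C:9](C)(C)[N@H+:4]1N>>C=[C:3]([C:2](O)=[C:9](C)C)[NH:4]N`. This step is classed by the bonds that change in it: a carbon-nitrogen bond breaks and a carbon-carbon single bond becomes a double bond; the other members are steps that start from one molecule, taken from a public data set and computed anew, that share this pattern. Of a structure only the changing bonds, and which of them have an atom in common, decide on membership; 10 non-hydrogen atoms is the largest member's size.

The reactant `C=[C:3]1[C-:2](O)[C:9](C)(C)[N@H+:4]1N` is a four-membered ring of three carbons and one nitrogen. It is drawn with two formal charges, a negative one on C2 and a positive one on N4, and the molecule as a whole carries no net charge. C2 has no hydrogen of its own; its three neighbours are the hydroxyl oxygen, C3 and C9. C9 has no hydrogen either, with N4, C2 and the two methyl groups as its four neighbours. In this step the N4-C9 bond breaks and the ring opens. C2-C9 rises to a double bond, which gives the product `C=[C:3]([NH:4]N)[C:2](O)=[C:9](C)C`, an open chain with no formal charges. C2 is now an enol carbon bearing the hydroxyl group, C9 holds its two methyl groups on the new double bond, and N4 is a neutral nitrogen with one hydrogen, the amino group and C3. With the methylene on C3, the chain is a diene.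

In this class one molecule passes through the saddle point; level, geometries and harmonic frequencies: B3LYP-D3(BJ)/def2-SVP, gas phase; both barriers count from the minimum at the reactant end of the path. To the electronic barrier is added the change in zero-point energy, the energy that a molecule's vibrations keep even at absolute zero. In electronic energy the barrier is 7.5 kcal/mol, with zero-point energy 6.6 kcal/mol: this step's correction comes to -0.9 kcal/mol. In the 74 steps counted for this class the median correction is -1.1 kcal/mol, four in five from -1.4 kcal/mol to -0.7 kcal/mol; this step's correction lies inside that range. A margin of 0.4 kcal/mol around the electronic barrier less 1.1 kcal/mol took in at least four in five of these steps: keep it for a further step. Checked on this step itself: 6.4 kcal/mol from the rule, 6.6 kcal/mol from the calculation, a distance of 0.2 kcal/mol, inside the margin.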